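`CC1(C)[CH:3]2[C:4](C)(N)[C:2]12[NH2:7]`

C4 carries a methyl group and an amino group, C2 carries the amino nitrogen N7, C3 carries one hydrogen, and a carbon with two methyl groups is bonded to both C2 and C3. The reaction as drawn is `CC1(C)[CH:3]2[C:4](C)(N)[C:2]12[NH2:7]>>CC(C)(/[CH:3]=[C:4](/C)N)[C-:2]=[NH2+:7]`.

On the left, two three-membered rings share the C2-C3 bond. On the right, C2-C4 breaks, C2-C3 breaks, C4-C3 rises to a double bond and C2-N7 rises to a double bond, and the drawing places a negative charge on C2 and a positive charge on N7. What has to be known about this step? How high is its saddle point, and how much of that answer belongs to the step and how much to the level chosen? What does the step cost or release at each level?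

The saddle point and the minima on both sides were optimised at B3LYP-D3(BJ)/def2-SVP, and every other level here is a single point on those geometries. The level is B3LYP-D3(BJ)/def2-SVP in the gas phase and the energies are given in electronic energy, unless something else is named; a barrier is counted from the minimum at the reactant end of the path.

A sceptic starts with the height of the path at the level of the optimisation, and the calculation finds a barrier of 22.4 kcal/mol in electronic energy above the minimum at the reactant end of the path at B3LYP-D3(BJ)/def2-SVP in the gas phase. One number alone proves nothing. What do the other levels give? The first of them yields a barrier of 23.1 kcal/mol in electronic energy above the minimum at the reactant end of the path at B3LYP/def2-SVP//B3LYP-D3(BJ)/def2-SVP in the gas phase. What happens when functional and basis set both change? One such level brings a barrier of 27.2 kcal/mol in electronic energy above the minimum at the reactant end of the path at M06-2X/def2-TZVP//B3LYP-D3(BJ)/def2-SVP in the gas phase. A second such level brings a barrier of 24.5 kcal/mol in electronic energy above the minimum at the reactant end of the path at ωB97M-V/def2-TZVP//B3LYP-D3(BJ)/def2-SVP in the gas phase.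

Which end of the path lies lower, and is that answer the same at every level? The path as optimised has a reaction energy in electronic energy between the minima at the two ends of the path at B3LYP-D3(BJ)/def2-SVP in the gas phase that comes to -3.6 kcal/mol. Next comes a reaction energy in electronic energy between the minima at the two ends of the path at B3LYP/def2-SVP//B3LYP-D3(BJ)/def2-SVP in the gas phase that comes to -3.0 kcal/mol. The next entry is a reaction energy in electronic energy between the minima at the two ends of the path at M06-2X/def2-TZVP//B3LYP-D3(BJ)/def2-SVP in the gas phase that comes to 2.2 kcal/mol. The last entry is a reaction energy in electronic energy between the minima at the two ends of the path at ωB97M-V/def2-TZVP//B3LYP-D3(BJ)/def2-SVP in the gas phase that comes to -1.8 kcal/mol.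

How far does each of the other levels stand from the level of the optimisation? What does the dispersion term contribute to the barrier? At B3LYP-D3(BJ)/def2-SVP, in electronic energy, the D3(BJ) dispersion term moves the barrier, counted from the minimum at the reactant end of the path, by 0.7 kcal/mol, which counts as about the same. The next question concerns the change of functional and basis set. In electronic energy in the gas phase, the change from B3LYP-D3(BJ)/def2-SVP to M06-2X/def2-TZVP//B3LYP-D3(BJ)/def2-SVP raises the barrier, counted from the minimum at the reactant end of the path, by 4.9 kcal/mol. One shift remains to be asked for. In electronic energy in the gas phase, the change from B3LYP-D3(BJ)/def2-SVP to ωB97M-V/def2-TZVP//B3LYP-D3(BJ)/def2-SVP raises the barrier, counted from the minimum at the reactant end of the path, by 2.1 kcal/mol.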